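Study notes on this step, reading the drawing `CO/[CH:8]=[CH:2]/COC/[CH:7]=[CH:4]/[CH:6]=[CH2:3]>>CO[C@H:8]1[CH2:3][CH:6]=[CH:4][C@@H:7]2COC[C@@H:2]21`: the reactant is one open chain, with a methoxy group and one hydrogen on C8, and C8 double-bonded to C2. From C2 a methylene, an ether oxygen and a second methylene lead to C7. C7 is double-bonded to C4, C4 is singly bonded to C6, and C6 is double-bonded to C3, the terminal methylene carbon.

As drawn, from left to right, this step is an intramolecular Diels-Alder reaction.

The product is a bicyclic ether: a six-membered carbon ring fused to a five-membered ring that holds the oxygen. Two bonds form, C3-C8 and C7-C2, and C7-C2 is the bond shared by both rings. None breaks outright. C3-C6 drops to a single bond, and so do C4-C7 and C8-C2, while C6-C4 rises to a double bond. In the product, C8 carries the methoxy group, one hydrogen, C3 and C2. C3 is a ring methylene bonded to C8 and C6. C2 carries one hydrogen, a methylene of the oxygen ring, C7 and C8. C7 carries one hydrogen, the other methylene of that ring, C2 and C4. As drawn, C8, C7 and C2 are stereocentres.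

The geometries come from B3LYP-D3(BJ)/def2-SVP and stay the same at both levels; the energies are electronic, in the gas phase; a reaction energy is the difference between the reactant and the product, each at its lowest located minimum. The reaction energy of this step is -28.5 kcal/mol at B3LYP/def2-SVP, -33.4 kcal/mol at B3LYP-D3(BJ)/def2-SVP; the shift is -4.9 kcal/mol. Within the class, over 360 counted steps, the median shift is -5.7 kcal/mol and eight of ten fall between -7.7 kcal/mol and -2.5 kcal/mol; this step, one of those counted, lies inside that span. As to a further step of the class, take 5.7 kcal/mol off the value at B3LYP/def2-SVP, and the result estimates that step's reaction energy at B3LYP-D3(BJ)/def2-SVP, allowing 3.2 kcal/mol, as far as that span reaches from the median; that margin is on the change of level alone. On this step: -28.5 kcal/mol less 5.7 kcal/mol gives -34.2 kcal/mol; the value computed at B3LYP-D3(BJ)/def2-SVP is -33.4 kcal/mol; the two values lie 0.8 kcal/mol apart, inside the margin.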